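`C1CC1[C:1]#[N+:2][O-:6].CC(=O)[C:7]#[CH:4]`

Two bonds have to be made, C1-C4 and O6-C7: `C1CC1[C:1]#[N+:2][O-:6].CC(=O)[C:7]#[CH:4]>>CC(=O)[c:7]1[o:6][n:2][c:1](C2CC2)[cH:4]1`. As drawn, none has to be broken. C1 carries the cyclopropyl ring and is triple-bonded to N2, which bears the positive formal charge and is bonded to O6, the atom with the negative one, in `[O-:6][N+:2]#[C:1]C1CC1`. In `[CH:4]#[C:7]C(C)=O`, C7 bears the acetyl group, C4 bears the hydrogen, and a triple bond joins the two. The product `CC(=O)[c:7]1[cH:4][c:1](C2CC2)[n:2][o:6]1` has a five-membered ring. Going round it, one meets O6, N2, C1, C4 and C7, with the acetyl group still on C7 and the cyclopropyl ring still on C1. The triple bonds C1-N2 and C4-C7 of the two partners both stand inside that ring. C4 must meet C1, and C7 must meet O6.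

As drawn, from left to right, this step is a 1,3-dipolar cycloaddition of a nitrile oxide to an alkyne.

Heights and distances along the way lie outside any drawing, and a sceptic takes neither on trust. So each has to come from the calculation. The level is B3LYP-D3(BJ)/def2-SVP in the gas phase, the energies are given in electronic energy and a barrier is counted from the complex of the two partners, unless something else is named. By bond order is meant the Wiberg bond order in the IAO basis, by charge the IAO charge.

How far is C1 from C4, and O6 from C7, near the start? The point at 3% of the stretch of the path in which the bonds change has an electronic energy at B3LYP-D3(BJ)/def2-SVP in the gas phase of 12.5 kcal/mol above the complex of the two partners, with 2.45 Å for C1-C4 (bond order 0.09), 2.61 Å for O6-C7 (0.05).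

Where does the transition state lie? The transition state comes at 22% of the stretch of the path in which the bonds change. How far have the bond changes come by then? Judged by how far the bond changes have come at the transition state, 18% on average (under 40% early, over 60% late), the transition state is early; the per cent of the stretch says where it lies on the way, which is another measure.

A position on the way is one thing, a height another. How high is the barrier? The calculation gives a 16.1 kcal/mol barrier at B3LYP-D3(BJ)/def2-SVP in the gas phase, in electronic energy, above the complex of the two partners. Right beside it stands an 18.1 kcal/mol barrier at ωB97M-V/def2-TZVP//B3LYP-D3(BJ)/def2-SVP in the gas phase, in electronic energy, above the complex of the two partners.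

Two new bonds, one ring: C1-C4 closes on one side and O6-C7 on the other. Do C1-C4 and O6-C7 change together? Along the path O6-C7 lags behind C1-C4. Where does each reach the midpoint of its change? C1-C4 reaches half of its change at 40% of the stretch of the path in which the bonds change, and O6-C7 reaches half of its change at 61% of that stretch. The path runs in one stage.

The atoms C1, C4, O6 and C7 deserve a second look. What do C1-C4 and O6-C7 look like further along? The point at 77% of the stretch of the path in which the bonds change has an electronic energy at B3LYP-D3(BJ)/def2-SVP in the gas phase of 28.2 kcal/mol below the complex of the two partners, with 1.50 Å for C1-C4 (bond order 1.07), 1.83 Å for O6-C7 (0.76). The point at 77% of that stretch is not the path's end: its energy stands 47.5 kcal/mol above the minimum at the product end of the path. The calculation finds a reaction energy of -75.7 kcal/mol at B3LYP-D3(BJ)/def2-SVP in the gas phase, in electronic energy, between the minima at the two ends of the path.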